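Start with what is drawn. In `Fc1ccc([C:5]#[N+:6][O-:2])cc1` the carbon C5 carries the fluorophenyl ring and is triply bonded to N6, which bears the oxide oxygen O2. In `C/[CH:9]=[CH:7]/Br` the alkene carbon C9 carries a methyl group and C7 carries bromine, the two groups trans to each other. The product `C[C@@H:9]1[C:5](c2ccc(F)cc2)=[N:6][O:2][C@H:7]1Br` shows what has to happen. C5-C9 forms and O2-C7 forms. C5-N6 drops to a double bond, and C9-C7 drops to a single bond. The reacting atoms form a ring of five atoms at the transition state.

From the structures one would expect a strong release of energy. The forecaster reasoned that two pi bonds are traded for two sigma bonds, and it thought that the methyl group and the bromine on the new ring would take a little of that release back. For the barrier, the forecaster reasoned that an alkene with groups on both carbons should react with more effort than a terminal one. It reasoned that the aryl group on the dipole would damp reactivity slightly and that the fluorine would hardly matter.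

Before any energy, the convention: the level is ωB97M-V/def2-TZVP//B3LYP-D3(BJ)/def2-SVP in the gas phase and the energies are given in electronic energy, unless something else is named; a barrier is counted from the separated molecules. For this saddle point the calculation gives a barrier of 15.8 kcal/mol in electronic energy above the separated molecules at ωB97M-V/def2-TZVP//B3LYP-D3(BJ)/def2-SVP in the gas phase. The blind forecast of 17.0 kcal/mol for the barrier in electronic energy above the separated molecules at ωB97M-V/def2-TZVP//B3LYP-D3(BJ)/def2-SVP in the gas phase lies 1.2 kcal/mol over the calculated value and counts as a hit. The product side comes out with a -52.4 kcal/mol reaction energy in electronic energy between the separate, relaxed molecules of the two sides at ωB97M-V/def2-TZVP//B3LYP-D3(BJ)/def2-SVP in the gas phase. On that release, the blind forecast of -42.0 kcal/mol for the reaction energy in electronic energy between the separate, relaxed molecules of the two sides at ωB97M-V/def2-TZVP//B3LYP-D3(BJ)/def2-SVP in the gas phase lies 10.4 kcal/mol over the calculated value.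

The same saddle point can be quoted with other numbers once the method changes. Side by side, the barrier in electronic energy above the separated molecules in the gas phase, always with the saddle point and the minima on both sides as optimised at B3LYP-D3(BJ)/def2-SVP, comes to 11.0 kcal/mol at B3LYP-D3(BJ)/def2-SVP, 17.9 kcal/mol at B3LYP/6-31G(d), 19.0 kcal/mol at M06-2X/def2-TZVP and 15.8 kcal/mol at ωB97M-V/def2-TZVP. Against the method used for the geometry, going from B3LYP-D3(BJ)/def2-SVP to B3LYP/6-31G(d)//B3LYP-D3(BJ)/def2-SVP, in electronic energy in the gas phase, raises the barrier, counted from the separated molecules, by 6.9 kcal/mol. Likewise, going from B3LYP-D3(BJ)/def2-SVP to M06-2X/def2-TZVP//B3LYP-D3(BJ)/def2-SVP, in electronic energy in the gas phase, raises the barrier, counted from the separated molecules, by 8.0 kcal/mol.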